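Both paths start from the same two molecules, `Cl[C:9]#[N+:5][O-:4]` and `CO/[CH:6]=[CH:8]/[N+](=O)[O-]`, and both end in a five-membered ring built from C9, N5 and O4 of the one and C6 and C8 of the other. In the starting structures C9 carries the chlorine, C6 the methoxy group and C8 the nitro group, and each of these groups stays where it is in either product. On each path two new bonds form, one at C9 and one at O4. C6-C8 drops to a single bond. C9-N5, drawn as a triple bond at the start, stands as a double bond in the ring.

The fork lies in which end meets which carbon. The nitro-bearing carbon at oxygen path, `Cl[C:9]#[N+:5][O-:4].CO/[CH:6]=[CH:8]/[N+](=O)[O-]>>CO[C@H:6]1[C:9](Cl)=[N:5][O:4][C@@H:8]1[N+](=O)[O-]`, joins C9 to C6 and O4 to C8: C9-C6 and O4-C8 form, and the ring of `CO[C@H:6]1[C:9](Cl)=[N:5][O:4][C@@H:8]1[N+](=O)[O-]` runs C6, C9, N5, O4, C8, with the nitro-bearing carbon bonded to O4. The nitro-bearing carbon at carbon path, `Cl[C:9]#[N+:5][O-:4].CO/[CH:6]=[CH:8]/[N+](=O)[O-]>>CO[C@@H:6]1[O:4][N:5]=[C:9](Cl)[C@H:8]1[N+](=O)[O-]`, joins C9 to C8 and O4 to C6: C9-C8 and O4-C6 form, and the ring of `CO[C@@H:6]1[O:4][N:5]=[C:9](Cl)[C@H:8]1[N+](=O)[O-]` runs C8, C9, N5, O4, C6, with the nitro-bearing carbon bonded to C9 and the methoxy-bearing carbon bonded to O4. Three things are open. How far have the new bonds come at each transition state? How high is each barrier? And in what do the two transition states differ?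

Begin with the joining of C9 to C6 and O4 to C8. At the saddle point the reacting atoms form a ring of five atoms, with lengths of 2.12 Å for C9-C6 and 2.31 Å for O4-C8 at the transition state of the nitro-bearing carbon at oxygen path. How far has that pair of bonds come? By bond order is meant the Wiberg bond order in the IAO basis, at B3LYP-D3(BJ)/def2-SVP. On that measure, the two forming bonds have made 28% of their change in bond order on average at the transition state of the nitro-bearing carbon at oxygen path. The rival joining, C9 to C8 and O4 to C6, also brings its reacting atoms into a ring of five atoms, and the optimised structure has lengths of 2.25 Å for C9-C8 and 2.39 Å for O4-C6 at the transition state of the nitro-bearing carbon at carbon path. For this pair, the two forming bonds have made 22% of their change in bond order on average.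

Now the energies. What follows is electronic energy at ωB97M-V/def2-TZVP on geometries from B3LYP-D3(BJ)/def2-SVP in the gas phase wherever nothing else is named, with each barrier counted from the separated molecules. How high are the two barriers? Going from the nitro-bearing carbon at oxygen path to the nitro-bearing carbon at carbon path lowers the barrier in electronic energy above the separated molecules at ωB97M-V/def2-TZVP//B3LYP-D3(BJ)/def2-SVP in the gas phase by 5.3 kcal/mol, from 13.7 kcal/mol to 8.4 kcal/mol. The nitro-bearing carbon at carbon path is favoured over the nitro-bearing carbon at oxygen path, of the paths computed.

What sets the two transition states apart? Take the progress of the new bonds: the mean share of their change in bond order that the two forming bonds have made at the transition state of the nitro-bearing carbon at carbon path, 22%, is smaller than that at the transition state of the nitro-bearing carbon at oxygen path, 28%. And the balance between the two new bonds on each path? The synchronicity at the transition state of the nitro-bearing carbon at carbon path, 0.86, is larger than that at the transition state of the nitro-bearing carbon at oxygen path, 0.74. As for the place of the saddle point along the way, the transition state is early in both paths. The two ring products differ as well: the reaction energy in electronic energy between the separate, relaxed molecules of the two sides at ωB97M-V/def2-TZVP//B3LYP-D3(BJ)/def2-SVP in the gas phase on the nitro-bearing carbon at carbon path, -56.6 kcal/mol, is lower than that on the nitro-bearing carbon at oxygen path, -51.4 kcal/mol. The geometries themselves carry barriers too: the barrier in electronic energy above the separated molecules at B3LYP-D3(BJ)/def2-SVP in the gas phase on the nitro-bearing carbon at oxygen path, 8.7 kcal/mol, is higher than that on the nitro-bearing carbon at carbon path, 3.6 kcal/mol.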